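Which bonds change when this amine borane meets this imine, and how high is the barrier?

Let us take it slowly, and look at what sits on the reacting atoms in the reaction as drawn: `[BH3-:8][NH3+:5].C/[N:1]=[CH:7]/c1cccc(Cl)c1>>[BH2:8][NH2:5].C[NH:1][CH2:7]c1cccc(Cl)c1`. The step drawn here, read from left to right, is a transfer of two hydrogens from an amine borane to an imine.

In the amine borane, `[BH3-:8][NH3+:5]`, boron B8 and nitrogen N5 are joined by a single bond. B8 bears three hydrogens, H8 among them, and a formal negative charge. N5 bears three hydrogens, H5 among them, and a formal positive charge. In the imine, `C/[N:1]=[CH:7]/c1cccc(Cl)c1`, N1 and C7 share a double bond. N1 bears a methyl group and no hydrogen. C7 bears one hydrogen and a phenyl ring, and that ring carries a chlorine at a meta position. Neither atom of the double bond bears a formal charge.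

Now trace the two hydrogens that move. H5 starts on N5: the bond H5-N5 breaks, and the new bond H5-N1 forms on the imine nitrogen. H8 starts on B8: the bond B8-H8 breaks, and the new bond H8-C7 forms on the imine carbon. C7-N1 drops to a single bond.

The imine has become a secondary amine, `C[NH:1][CH2:7]c1cccc(Cl)c1`: N1 now bears the former H5 beside its methyl group, and C7 bears the former H8 beside its own hydrogen and the ring. The amine borane has become `[BH2:8][NH2:5]`, with two hydrogens on B8, two on N5, and no formal charge on either atom.

Electronic energies in the gas phase, barriers from the separated molecules; both levels on geometries from B3LYP-D3(BJ)/def2-SVP. Between B3LYP-D3(BJ)/def2-SVP and ωB97M-V/def2-TZVP this step's barrier moves by +7.0 kcal/mol: from 6.8 kcal/mol to 13.8 kcal/mol. That move has a median of +7.1 kcal/mol in its class (44 steps computed alike) and runs from +6.5 kcal/mol to +8.5 kcal/mol in eight of ten: this step lies inside that span. A next step of this class computed alike: its barrier at B3LYP-D3(BJ)/def2-SVP plus the class's median, give or take 1.4 kcal/mol, is what to expect at ωB97M-V/def2-TZVP: it held in eight of ten or more of these steps. Held against this step: the sum, 13.9 kcal/mol, lies 0.1 kcal/mol from the barrier at ωB97M-V/def2-TZVP, 13.8 kcal/mol: inside the allowance.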